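The bonds to make and break are read from `CC(=O)N(C)[C:7]([S:3][CH2:6][CH:8]=[CH2:4])=[CH2:2]>>CC(=O)N(C)[C:7](=[S:3])[CH2:2][CH2:4][CH:8]=[CH2:6]`: C2-C4 forms, and S3-C6 breaks. As drawn, from left to right, this step is a Claisen-type [3,3]-sigmatropic rearrangement of an allyl vinyl or allyl aryl ether, sulfide or amine.

The left-hand molecule, `[CH2:4]=[CH:8][CH2:6][S:3][C:7](=[CH2:2])N(C)C(C)=O`, is a sulfide. Its sulfur, S3, carries an allyl group in which C6 is the methylene bonded to sulfur, C8 the middle carbon and C4 the terminal methylene of the double bond. S3 is also bonded to C7, the inner carbon of a vinyl group whose terminal methylene is C2. C7 carries a nitrogen as well, and that nitrogen bears a methyl group and an acetyl group. The right-hand molecule, `[CH2:6]=[CH:8][CH2:4][CH2:2][C:7](=[S:3])N(C)C(C)=O`, is a thioamide with the methyl and acetyl groups on its nitrogen. Its five-carbon chain runs from the thiocarbonyl carbon C7 through the methylenes C2 and C4 to C8, and it ends in the terminal alkene carbon C6. C7-S3 rises to a double bond, and C2-C7 drops to a single bond. C6-C8 rises to a double bond, and C8-C4 drops to a single bond.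

All energies are electronic energies in the gas phase; each reaction energy is taken between the reactant and the product, each at its lowest located minimum; the geometries come from B3LYP-D3(BJ)/def2-SVP and stay the same at both levels. This step's reaction energy reads -8.6 kcal/mol at M06-2X/def2-TZVP and -9.0 kcal/mol at ωB97M-V/def2-TZVP; the shift is -0.4 kcal/mol. Within the class, over 2,197 counted steps, the same change of level shifts the reaction energy by -2.6 kcal/mol in the median, by -3.4 kcal/mol to -1.4 kcal/mol in eight of ten; among those counted, this step lies over that span. On a further step of the class, take 2.6 kcal/mol off the value at M06-2X/def2-TZVP, and the result estimates that step's reaction energy at ωB97M-V/def2-TZVP, with a margin of 1.2 kcal/mol, that span's farthest reach from its median; that margin is on the change of level alone. For this step the rule yields -8.6 kcal/mol less 2.6 kcal/mol, that is -11.2 kcal/mol, against -9.0 kcal/mol at ωB97M-V/def2-TZVP, 2.2 kcal/mol away, outside the margin.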